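I start with the drawings. The first molecule is `[CH:2]#[N+:4][NH-:1]`. It is a chain of three heavy atoms: C2 carries one hydrogen, N4 in the middle carries the formal positive charge, N1 at the other end carries one hydrogen and the formal negative charge. The second molecule is `CN(C)C(=O)[CH:3]=[CH2:6]`. C6 is a plain methylene end. C3 carries the carbonyl carbon of the dimethylamide group. The product is `CN(C)C(=O)[C@@H:3]1[NH:1][N:4]=[CH:2][CH2:6]1`.

Now I match atoms. C2 ends up bonded to C6, so C2-C6 forms. N1 ends up bonded to C3, so N1-C3 forms. That makes two new bonds. C2-N4 is drawn triple at the start and double in the product. C6-C3 drops to a single bond. The amide group stays on C3 and is now next to the ring nitrogen N1. The reacting atoms are C2, N4, N1, C3 and C6. At the transition state they form a ring of five atoms, and the amide carbonyl group is s-cis to the reacting C6-C3 double bond.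

What is open? How high is the saddle point? And how does the answer depend on the method that evaluates the energy?

I need a convention before any energy: unless something else is named, an energy here is an electronic energy at ωB97M-V/def2-TZVP on geometries from B3LYP-D3(BJ)/def2-SVP in the gas phase, and a barrier is counted from the separated molecules.

With that fixed, the calculation finds a 1.9 kcal/mol barrier in electronic energy above the separated molecules at ωB97M-V/def2-TZVP//B3LYP-D3(BJ)/def2-SVP in the gas phase.

One saddle point, one set of geometries. What do the other methods make of it? Side by side, the barrier in electronic energy above the separated molecules in the gas phase, always with the saddle point and the minima on both sides as optimised at B3LYP-D3(BJ)/def2-SVP, comes to -1.7 kcal/mol at B3LYP-D3(BJ)/def2-SVP, 4.0 kcal/mol at B3LYP/6-31G(d), -0.7 kcal/mol at M06-2X/6-31G(d), -2.3 kcal/mol at PBE0-D3(BJ)/def2-SVP and 1.9 kcal/mol at ωB97M-V/def2-TZVP.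

Next I take each shift against the geometry's own method, one at a time. Going from B3LYP-D3(BJ)/def2-SVP to B3LYP/6-31G(d)//B3LYP-D3(BJ)/def2-SVP, in electronic energy in the gas phase, raises the barrier, counted from the separated molecules, by 5.6 kcal/mol. Going from B3LYP-D3(BJ)/def2-SVP to M06-2X/6-31G(d)//B3LYP-D3(BJ)/def2-SVP, in electronic energy in the gas phase, moves the barrier, counted from the separated molecules, by 1.0 kcal/mol, which counts as about the same. Going from B3LYP-D3(BJ)/def2-SVP to PBE0-D3(BJ)/def2-SVP//B3LYP-D3(BJ)/def2-SVP, in electronic energy in the gas phase, moves the barrier, counted from the separated molecules, by 0.6 kcal/mol, which counts as about the same.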